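`CO/[CH:2]=[CH:9]/[CH:4]=[CH2:8].CC[C:3]#[C:6]C(=O)OC`

The bonds that have to be made are C8-C6 and C2-C3, in the reaction drawn as `CO/[CH:2]=[CH:9]/[CH:4]=[CH2:8].CC[C:3]#[C:6]C(=O)OC>>CC[C:3]1=[C:6](C(=O)OC)[CH2:8][CH:4]=[CH:9][C@H:2]1OC`. The step drawn here, read from left to right, is a Diels-Alder reaction with an alkyne as the dienophile. Turning an acyl group about its bond to the alkyne carbon can give more than one saddle point, and only one of them is given here, so its barrier is not shown to be the lowest; in a check of twelve reactions of ester and ketone alkynes (b3lyp-d3bj with def2-svp, three starts each, one group turned) two or three were found, the next about as high as the lowest on ten. The diene `[CH2:8]=[CH:4]/[CH:9]=[CH:2]/OC` is a chain of four carbons, C2, C9, C4 and C8, with the double bonds C9-C2 and C8-C4 joined through the single bond C4-C9. Its terminal atom C2 carries one hydrogen and a methoxy group, and C8 is a methylene end. The alkyne `CC[C:3]#[C:6]C(=O)OC` has C6-C3 as its triple bond, with an ethyl group on C3 and a methyl ester group on C6. Of the drawn bonds, none breaks outright. C8-C4 drops to a single bond, C9-C2 drops to a single bond, and C4-C9 rises to a double bond. C6-C3 is a triple bond in the alkyne and a double bond in the product. The product `CC[C:3]1=[C:6](C(=O)OC)[CH2:8][CH:4]=[CH:9][C@H:2]1OC` has a new ring of six carbons. In that ring C8 is a methylene carbon bonded to C6, and C2, bonded to C3, is a stereocentre.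

Counted from the separated molecules: electronic energies, gas phase, geometries from B3LYP-D3(BJ)/def2-SVP throughout. The barrier of this step: 14.8 kcal/mol at B3LYP-D3(BJ)/def2-SVP; 18.6 kcal/mol at B3LYP-D3(BJ)/def2-TZVP; the move, +3.8 kcal/mol. The median move among 377 steps of its class computed alike is +2.9 kcal/mol; the middle eight tenths reach from +2.1 kcal/mol to +4.0 kcal/mol: this step lies inside that span. For a next step of this class computed alike, add the class's median to its barrier at B3LYP-D3(BJ)/def2-SVP and allow 1.1 kcal/mol either way for the barrier at B3LYP-D3(BJ)/def2-TZVP: of the steps counted, eight of ten or more bear that out. The bare distance between this step's two barriers is 3.8 kcal/mol; once the median is added the distance is 0.9 kcal/mol (the sum: 17.7 kcal/mol): within the allowance. This step is one of the 377 steps counted.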